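What barrier, and which lengths of the two forming bonds at the transition state, belong to the step `CCC[NH2+:3][C@@](OC)([C@@H]1N2C(=O)[C@@H](N3C(=O)[C@H](c4ccccc4)NC3(C)C)[C@H]2[S@@+]([O-])C1(C)C)[O-:2].c1ccc[c:9](=[O:1])[nH:4]1>>CCC[NH:3][C@@](OC)([C@@H]1N2C(=O)[C@@H](N3C(=O)[C@H](c4ccccc4)NC3(C)C)[C@H]2[S@@+]([O-])C1(C)C)[OH:2].c1[c:9]([n:4]ccc1)[OH:1]`?

On seeing these structures the forecaster reasoned that the pyridone should act as a shuttle at both ends. N4 should hand H4 to O2, while O1 should take H3 from N3. The forecaster reasoned that the charge-separated adduct would be very high in energy, so neutralising its charges should give a large driving force. The forecaster judged that the tautomer change of the pyridone would cost little by comparison. From these judgements the forecaster inferred its figure for the barrier. The forecaster reasoned that the alkoxide on O2 would be by far the strongest base present. H4 should therefore be largely transferred to O2 at the saddle. The forecaster expected H3 to sit closer to N3, because ammonium acidity should engage only once negative charge gathered on O1. H3-O1 should then be a short contact.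

The drawing shows a proton relay via 2-pyridone which converts a zwitterionic tetrahedral adduct into the neutral form.

The substrate carries O2, N3 and a methoxy group on one carbon, and the pyridone carries H4 on N4 and O1 on C9. In the drawn reactants N3 bears H3 and a positive formal charge, and O2 bears a negative formal charge. In the drawn products O2 bears the former H4, O1 bears the former H3, and N3 is a neutral amine nitrogen. Two bonds form, O2-H4 and H3-O1, and two break, N3-H3 and N4-H4.

The neural network potential OrbMol v2 provided the structures and energies. Gas-phase electronic energy is meant, counted from the path's first minimum, save where noted; at the reactant end the molecules lie together as a single complex.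

The calculation returns a barrier that comes to 3.6 kcal/mol for this step. The blind guess of 3.0 kcal/mol for the barrier lies 0.6 kcal/mol under the calculated value. The same step carries a -1.3 kcal/mol reaction energy between the path's two minima, the products staying together as one complex. At this level, and between these two minima, the driving force is smaller than the forecaster expected. The path began from a single starting conformer.

Now the geometry of the three pictures. In the reactant, the two bonds that break show N3-H3 of length 1.04 Å at the path's reactant end and N4-H4 at 1.06 Å in the path's first minimum. In the product, the two bonds that form show an O2-H4 separation of 0.99 Å at the product end of the path and H3-O1 at 1.01 Å in the path's last minimum.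

The Wiberg bond orders stem from GFN2-xTB. For the two bonds that break, the saddle point has N3-H3 with a bond order of 0.72 at the saddle point and N4-H4 with a bond order of 0.35. For the two bonds that form, the same picture has O2-H4 with a bond order of 0.52 and H3-O1 with a bond order of 0.16. The carbonyl bond of the pyridone appears there as O1-C9 with a bond order of 1.40.

Turning to distances in that structure, the two bonds that break show N3-H3 of length 1.09 Å at the saddle point and N4-H4 at 1.36 Å in the transition structure. On the adduct side, the optimised saddle point shows O2-H4 of length 1.14 Å at the saddle. The guess of 1.12 Å for O2-H4 is 0.02 Å shorter than the calculated value. On the pyridone side, the computed structure has H3-O1 at 1.54 Å at the saddle. The forecast of 1.45 Å for H3-O1 is 0.09 Å shorter than the calculated value. The potential stands in for ωB97M-V/def2-TZVPD. To agree with DFT on steps of this kind, the energy of the saddle point was lowered by three tenths of a kcal/mol.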